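In `C[C:8](N[O:2][C:6](=O)O)=[O:1]` the reacting carbon C8 carries a methyl group, the doubly bonded O1 and a nitrogen that bears one hydrogen; that nitrogen is joined to O2, and O2 to C6, which carries a doubly bonded oxygen and a hydroxyl group. The step leads to `C[C@:8]1([O:1][C:6](=O)O)N[O:2]1`. In this step two carbon-oxygen bonds form, a carbon-oxygen bond breaks and a carbon-oxygen double bond becomes a single bond; the steps of its class, steps that start from one molecule, taken from two public data sets and computed anew, all share this pattern of bonds between the same elements. In the steps of one class the same bonds change and the same ones share an atom; the members have at most 10 non-hydrogen atoms. The reactant is an open chain: an acetyl group stands on the nitrogen, and a hydroxycarbonyl group stands on the oxygen O2 of that nitrogen. C8 lies two bonds from O2 through the nitrogen, and C6 is bonded to O2 directly. C6-O2 breaks and C8-O2 forms, which gives O2 a new carbon partner. C6-O1 forms at the carbonyl oxygen of the acetyl group, and C8-O1 drops to a single bond. New in the product is a three-membered ring of C8, the nitrogen and O2. C8 now bears four different groups, the methyl group, O1 and the two ring atoms, and is drawn as a stereocentre. O1 links C8 to C6, and C6 is the carbon of a carbonate group. One level throughout, B3LYP-D3(BJ)/def2-SVP, gas phase, geometries and harmonic frequencies included; in this class one molecule passes through the saddle point; each barrier is taken from the minimum at the reactant end of the path. Zero-point energy is what a molecule's vibrations keep at absolute zero; a barrier takes in its change from starting point to saddle point. This step's barrier is 75.0 kcal/mol in electronic energy and 73.2 kcal/mol with zero-point energy: a correction of -1.8 kcal/mol. 65 of this class's steps give a median correction of -1.8 kcal/mol; their middle four fifths span -3.2 kcal/mol to -1.1 kcal/mol; the step told here lies inside that range. With 1.8 kcal/mol taken off, the electronic barrier met the barrier with zero-point energy within 1.4 kcal/mol in at least four of five counted steps; the same serves for a further step of the class. For this step the median correction gives 73.2 kcal/mol, the computed barrier 73.2 kcal/mol: a gap of 0.0 kcal/mol, inside the margin.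

How often such an estimate holds was counted on some computed cases of the class; for further cases it may hold less often.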